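Which bonds change in this step, and what barrier does it carry? The step is drawn as `C[C:5]#[N+:3][CH-:1]/[CH:8]=[C:4](/c1ccc(F)cc1)[CH3:7]>>C/[CH:5]=[N:3]/[CH:1]=[CH:8]\[C:4](c1ccc(F)cc1)=[CH2:7]`. C5, the nitrile carbon, bears a methyl group and is triply bonded to N3, which carries the formal positive charge. N3 is joined to C1, a carbon with one hydrogen and the formal negative charge. C1 is joined to C8, and C8 is double-bonded to C4, which bears a para-fluorophenyl group and the methyl group C7. As drawn, from left to right, this step is a [1,6] shift of hydrogen from a methyl group, cis to the dipole on the far carbon of the vinyl group, to the nitrile carbon of a C-vinyl nitrile ylide, giving a 2-azatriene. The hydrogen that shifts is H7, one of the three on C7. The H7-C7 bond breaks and the H7-C5 bond forms. C7-C4 rises to a double bond, C4-C8 drops to a single bond, and C8-C1 rises to a double bond. The product carries no formal charges: C5 now bears the former H7 beside its methyl group and is double-bonded to N3, and C7 is a methylene end. The two barriers told here count from the reactant at its lowest located minimum; in this class one molecule passes through the saddle point; all at B3LYP-D3(BJ)/def2-SVP in the gas phase, the geometries and harmonic frequencies too. The energy that vibrations keep at absolute zero, the zero-point energy, differs between starting point and saddle point: that difference is added to the electronic barrier. A barrier of 10.1 kcal/mol with zero-point energy stands beside this step's electronic barrier of 12.3 kcal/mol: the correction is -2.2 kcal/mol. In the 166 steps counted for this class the median correction is -2.2 kcal/mol, four in five from -2.5 kcal/mol to -2.0 kcal/mol; this step's correction lies inside that range. Expect a further step's barrier with zero-point energy to be its electronic barrier less 2.2 kcal/mol, with a margin of 0.3 kcal/mol, as in at least four of five counted steps of the class. Here: 10.1 kcal/mol with the median correction, 10.1 kcal/mol by the calculation: 0.0 kcal/mol apart, inside the margin.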